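Nitro member: `CC(=O)/[CH:2]=[N+:4](/C)[CH2-:6].O=[N+]([O-])[CH:8]=[CH2:3]>>CC(=O)[C@@H:2]1[N:4](C)[CH2:6][C@@H:8]([N+](=O)[O-])[CH2:3]1`

Methoxy member: `C/[N+:4]([CH2-:6])=[CH:2]/[C:9](C)=O.CO[CH:8]=[CH2:3]>>CO[C@H:8]1[CH2:6][N:4](C)[C@H:2]([C:9](C)=O)[CH2:3]1`

The pair shown is made of two reactions of a single class: each time, from left to right as drawn, a 1,3-dipolar cycloaddition of an azomethine ylide to an alkene.

One swap separates the nitro member from the methoxy member: the group on C8 is nitro in the first and methoxy in the second. Left-hand side, for both members: two separate molecules, the azomethine ylide and an alkene. In the ylide, C2 carries the acetyl group and is double-bonded to N4; N4 has a methyl group and the formal plus charge, and C6 has the formal minus charge. The alkene has its double bond between C3 and C8, with C3 as the methylene end. Right-hand side: one molecule per member, with a five-membered ring that holds one nitrogen. The ring order is N4, C2, C3, C8, C6. Two bonds form, C2-C3 and C6-C8, and they close the ring. C3-C8 drops to a single bond. The carbon-nitrogen double bond of the ylide is single on the right, and the formal charges on N4 and C6 are gone. The changed group sits directly on C8, an atom whose bonds change, on both sides: on an alkene carbon at the left, and on a ring carbon bonded to C3 and C6 at the right.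

In the solvent model no structure is relaxed again: reactants and products stand as optimised in the gas phase; the four reaction energies are electronic energies, computed at B3LYP-D3(BJ)/def2-SVP; a reaction energy is, for both members, the difference between the separate, relaxed molecules of the two sides, left-hand side subtracted from right-hand side; a difference of 1.0 kcal/mol or less is too close to call; above that, the lower reaction energy is the more negative or less positive one.

The reaction energies in the gas phase are -53.3 kcal/mol (the nitro member) and -45.5 kcal/mol (the methoxy member); the nitro member's reaction energy is the lower of the two, by 7.8 kcal/mol.

For the reaction energy in a conductor-like polarizable continuum model of toluene the calculation returns -50.6 kcal/mol for the nitro member and -42.9 kcal/mol for the methoxy member, so that the nitro member lies 7.7 kcal/mol lower.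

Run the methoxy member's reaction forwards and the nitro member's backwards, on paper: the energy of that exchange is the methoxy member's reaction energy less the nitro member's.

Putting the conductor-like model of toluene in place of the gas phase shifts the nitro member's reaction energy by +2.7 kcal/mol and the methoxy member's by +2.6 kcal/mol; the difference was +7.8 kcal/mol and becomes +7.7 kcal/mol: a change of 0.1 kcal/mol.

From 487 reactions of this class 603 pairs were formed and counted: signs aside, the median is 2.0 kcal/mol for a reaction energy's shift and 0.3 kcal/mol for a difference's change, and 0.6 kcal/mol bounds the change in eight pairs out of ten; 488 pairs can be ranked in the gas phase, and in the conductor-like model of toluene the ranking is unchanged in 475, reversed in none and lost, as too close, in 13; the pairs counted for the class include this pair.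

On a further pair from this class, carry the difference in the gas phase over unchanged; eight times out of ten the difference in the conductor-like model of toluene lies within 0.6 kcal/mol of that; of the 488 ranked pairs the ranking survives in 475; for a single reaction energy the median shift is 2.0 kcal/mol: at least twice a difference's 0.3 kcal/mol; what is measured is the change of medium, not the error of the continuum model.

This pair: a change of 0.1 kcal/mol in the difference, within the 0.6 kcal/mol that covers eight pairs in ten; in the gas phase as in the conductor-like model of toluene, the lower reaction energy belongs to the nitro member.

How often such an estimate holds was counted on some computed cases of the class; for further cases it may hold less often.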